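`C[SiH:7](C)[CH2:9]/[CH:4]=[CH:1]/OC(F)(F)F>>C[SiH:7](C)[C@H:1](OC(F)(F)F)[CH:4]=[CH2:9]`

`CC(C)C/[CH:1]=[CH:4]/[CH2:9][SiH:7](C)C>>CC(C)C[C@H:1]([CH:4]=[CH2:9])[SiH:7](C)C`

Each of the two reactions drawn here, read from left to right, is a 1,3-silyl shift of an allylsilane.

The one change between the two structures is the group on C1: an oxygen-bound trifluoromethoxy group in the trifluoromethoxy member, a carbon-bound isobutyl group in the isobutyl member. The rest of the drawing is shared. Each reactant is an open-chain alkene with a silicon atom, Si7, that carries two methyl groups and one hydrogen and is joined to the methylene carbon C9. C9 is bonded to C4, and C4 is doubly bonded to C1, which bears one hydrogen and the varied group. In both reactions Si7-C1 forms and Si7-C9 breaks, so silicon passes from C9 to C1. C4-C1 drops to a single bond, and C9-C4 rises to a double bond. The varied group stands directly on C1, an atom that takes up a new bond, and remains there in the product. In each product C1 is a saturated carbon bonded to Si7, one hydrogen, the varied group and C4, while C4 and C9 make up a terminal vinyl group.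

The level B3LYP-D3(BJ)/def2-SVP and the gas phase hold for every barrier here; either member's barrier starts from the reactant at its lowest located minimum; the geometries come from B3LYP-D3(BJ)/def2-SVP for both kinds of energy, the harmonic frequencies from the same level; which barrier is the lower is said only for gaps over 1.0 kcal/mol; the zero-point-corrected energy is the electronic energy plus the zero-point energy of the harmonic vibrations.

In electronic energy the barrier is 53.9 kcal/mol for the trifluoromethoxy member and 51.3 kcal/mol for the isobutyl member; the isobutyl member's is the lower by 2.6 kcal/mol.

For the trifluoromethoxy member the barrier in the zero-point-corrected energy is 52.7 kcal/mol, for the isobutyl member it is 50.2 kcal/mol; the gap is 2.5 kcal/mol, and the lower barrier is the isobutyl member's.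

The trifluoromethoxy member's barrier moves by -1.2 kcal/mol from electronic energy to the zero-point-corrected energy, the isobutyl member's by -1.1 kcal/mol; the isobutyl member's barrier less the trifluoromethoxy member's makes a gap of -2.6 kcal/mol before the change and of -2.5 kcal/mol after, a move of 0.1 kcal/mol.

Among 245 counted pairs that 186 reactions of the class form, barriers move by 1.0 kcal/mol in the median, gaps by 0.1 kcal/mol, each taken without its sign; in eight of ten pairs the gap moves by 0.2 kcal/mol at most; of the 158 pairs whose gap is called in electronic energy, the order is kept in the zero-point-corrected energy by 152, turned round by none and too close to call for 6; this pair is one of those counted.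

As for a further pair of this class, what the gap is in electronic energy serves as the estimate in the zero-point-corrected energy, and 0.2 kcal/mol is what eight of ten keep within; a barrier by itself moves by 1.0 kcal/mol in the median, at least twice as far as a gap (0.1 kcal/mol); how true the harmonic treatment is lies outside these numbers.

For this pair the gap's move is 0.1 kcal/mol: within the 0.2 kcal/mol of eight in ten; the isobutyl member has the lower barrier in electronic energy and in the zero-point-corrected energy alike: the order holds.

How often such an estimate holds was counted on some computed cases of the class; for further cases it may hold less often.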